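For my own later use, one ring closure. As drawn: `Cc1ccc(/[N:3]=[C:6](\C)[CH-:7][N+:4]#[C:5]C)cc1>>Cc1ccc(-[n:3]2[c:5](C)[n:4][cH:7][c:6]2C)cc1`. On the left, N3 carries the para-methylphenyl group and is double-bonded to C6. C6 carries a methyl group and is joined to C7, the CH carbon with the formal minus charge. C7 stands on N4, which has the formal plus charge and a triple bond to C5, and C5 carries the second methyl group. So the chain runs N3, C6, C7, N4, C5, with N3 and C5 at its two ends.

As drawn, from left to right, this step is a ring closure of a C-imidoyl nitrile ylide to an imidazole.

The one new bond is C5-N3. It closes a five-membered ring of N3, C5, N4, C7 and C6, with the aryl group on N3, methyl groups on C5 and C6, and the hydrogen on C7. C7-C6 gains double-bond character, while in the ring's Kekulé form N4-C5 drops from a triple to a double bond and N3-C6 from a double to a single bond.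

The saddle point and the minima on both sides were optimised at B3LYP-D3(BJ)/def2-SVP, and every other level here is a single point on those structures. Open questions: how high is the saddle point above the open chain, and how far does that number differ from level to level?

What follows is electronic energy at B3LYP-D3(BJ)/def2-SVP in the gas phase wherever nothing else is named, with each barrier counted from the minimum at the reactant end of the path. For the closure, the calculation has a barrier in electronic energy above the minimum at the reactant end of the path at B3LYP-D3(BJ)/def2-SVP in the gas phase that comes to 1.4 kcal/mol. Now the single points, one at a time. The first of them yields a barrier in electronic energy above the minimum at the reactant end of the path at B3LYP/6-31G(d)//B3LYP-D3(BJ)/def2-SVP in the gas phase that comes to 2.3 kcal/mol. The next one has a barrier in electronic energy above the minimum at the reactant end of the path at B3LYP/def2-SVP//B3LYP-D3(BJ)/def2-SVP in the gas phase that comes to 2.5 kcal/mol. The remaining one comes out with a barrier in electronic energy above the minimum at the reactant end of the path at ωB97X-D/def2-TZVP//B3LYP-D3(BJ)/def2-SVP in the gas phase that comes to 1.7 kcal/mol.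

What separates the open chain from the closed ring? The step has a reaction energy in electronic energy between the minima at the two ends of the path at B3LYP-D3(BJ)/def2-SVP in the gas phase that comes to -57.6 kcal/mol. Among the single points, the first has a reaction energy in electronic energy between the minima at the two ends of the path at B3LYP/6-31G(d)//B3LYP-D3(BJ)/def2-SVP in the gas phase that comes to -55.5 kcal/mol. Next stands a reaction energy in electronic energy between the minima at the two ends of the path at B3LYP/def2-SVP//B3LYP-D3(BJ)/def2-SVP in the gas phase that comes to -54.9 kcal/mol. The remaining one gives a reaction energy in electronic energy between the minima at the two ends of the path at ωB97X-D/def2-TZVP//B3LYP-D3(BJ)/def2-SVP in the gas phase that comes to -63.5 kcal/mol.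

Now the barrier shifts against the geometry's own level, in the same order. To begin with, going from B3LYP-D3(BJ)/def2-SVP to B3LYP/6-31G(d)//B3LYP-D3(BJ)/def2-SVP, in electronic energy in the gas phase, moves the barrier, counted from the minimum at the reactant end of the path, by 0.9 kcal/mol, which counts as about the same. Then, going from B3LYP-D3(BJ)/def2-SVP to B3LYP/def2-SVP//B3LYP-D3(BJ)/def2-SVP, in electronic energy in the gas phase, raises the barrier, counted from the minimum at the reactant end of the path, by 1.2 kcal/mol. And finally, going from B3LYP-D3(BJ)/def2-SVP to ωB97X-D/def2-TZVP//B3LYP-D3(BJ)/def2-SVP, in electronic energy in the gas phase, moves the barrier, counted from the minimum at the reactant end of the path, by 0.3 kcal/mol, which counts as about the same.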